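Every bond stays in place across this step, and the start and end carry one and the same drawing: `[C:3]([c:6]1c(N)c(c([c:7](-[c:2]2[cH:9]cc(cc2)F)[c:8]1-[c:1]1[c:11](cc(c[cH:4]1)OC)[O:10]C)SC)C#N)#N`. Behind the energies and structures stands a neural network potential, OrbMol v2. The drawing shows a central benzene ring bearing an amino group, a second cyano group and a methylsulfanyl group, joined through C8-C1 to a dimethoxyphenyl ring, with a fluorophenyl ring attached at C7. The motion is a biaryl-type turn through the plane. The turning part is the dimethoxyphenyl ring, and the central ring serves as the fixed frame around it. Of the four atoms beside the axis, C11 bears a methoxy group, C4 bears a hydrogen, C6 bears a cyano group and C7 bears an aryl ring. The drawing leaves several matters open. Which atoms meet as the rings cross? Which contacts tighten on each side of the axis? Does the bond C8-C1 stretch, and does the angle at C8 open? Does the fluorophenyl ring stay still? How high does the energy climb, and where does it end? The shape comes first, read at the three points of the path. Before the turn the angle between the two ring planes is about 65°, at the transition state 6°, after the turn about 70°. At the transition state C6 faces C4 and C7 faces C11. At the transition state the dihedral angle C6-C8-C1-C11 comes to 176°. Where C6 passes C4, the nearest approach is C3···H4 at 2.03 Å. Where C7 passes C11, C2···O10 closes to 2.53 Å at the saddle. C8-C1 runs from 1.49 Å before the turn to 1.50 Å at the transition state and to 1.49 Å after the turn. The angle C7-C8-C1 moves from 121° through 128° at the transition state to 121°. On the far side of C7, the fluorophenyl ring takes part as well: a turn about C7-C2 comes with the motion. The potential imitates ωB97M-V/def2-TZVPD. The energies belong to the same path as these geometries. Barriers start from the first minimum, as gas-phase electronic energy. The path passes over a saddle point 28.8 kcal/mol above the start. The path was traced from a single initial conformer. The end lies at 0.4 kcal/mol against the start, which counts as level. Only this passage was computed, not the one that brings C6 past C11.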